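Student: When someone quotes the barrier of this step, which number is it, and how high is it?

Tutor: Look first at the reaction as drawn: `CO[C:2](=O)[CH-:3][N+:5](C)(C)[C@H:4](C)[CH:6]=[CH2:8]>>CO[C:2](=O)[C@@H:3]([CH2:8]/[CH:6]=[CH:4]\C)[N:5](C)C`. On the left, C3 carries a negative formal charge and is bonded to the ester carbon C2. C3 is also bonded to N5, which has a positive formal charge and two methyl groups. The fourth group on N5 is C4, which carries a methyl group and is joined to C6, and C6 is double-bonded to the methylene end C8. Reading across to the right, C8-C3 forms and C4-N5 breaks. C8-C6 drops to a single bond, and C6-C4 rises to a double bond. The formal charges on C3 and N5 are gone in the product.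

As drawn, from left to right, this step is a [2,3]-sigmatropic rearrangement of an allylic sulfonium or ammonium ylide.

The forecaster reasoned that conjugation of the C3 lone pair into the ester carbonyl would temper the carbanion and push the barrier up. It reasoned that the tether to nitrogen should make the cyclic arrangement easy to form. For the overall energy, the forecaster argued that a charged pair would become a neutral amine. It expected a weak carbon-nitrogen bond to give way to a strong carbon-carbon bond, with the alkene reaching a more substituted position. It thought the loss of ylide conjugation should offset this only slightly.

Now we need a convention: energies are given in electronic energy at ωB97M-V/def2-TZVP//B3LYP-D3(BJ)/def2-SVP in the gas phase and a barrier is counted from the reactant at its lowest located minimum, unless something else is named. In the calculation, the climb to the saddle point comes out as a barrier that comes to 12.3 kcal/mol in electronic energy above the reactant at its lowest located minimum at ωB97M-V/def2-TZVP//B3LYP-D3(BJ)/def2-SVP in the gas phase. The blind forecast of 17.0 kcal/mol for the barrier in electronic energy above the reactant at its lowest located minimum at ωB97M-V/def2-TZVP//B3LYP-D3(BJ)/def2-SVP in the gas phase turned out 4.7 kcal/mol too high.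

The same saddle point can be quoted in other kinds of energy. With zero-point energy included, we have a barrier that comes to 11.1 kcal/mol in electronic energy with zero-point energy above the reactant at its lowest located minimum at ωB97M-V/def2-TZVP//B3LYP-D3(BJ)/def2-SVP in the gas phase.

The enthalpy of activation is the enthalpy difference between the transition state and the reactant, which counts zero-point energy, thermal energy of motion and a pressure-volume term.

On that scale the step has a barrier that comes to 11.0 kcal/mol in enthalpy above the reactant at its lowest located minimum at ωB97M-V/def2-TZVP//B3LYP-D3(BJ)/def2-SVP in the gas phase. Free energy gives a barrier that comes to 10.9 kcal/mol in free energy (harmonic, 1 atm) above the reactant at its lowest located minimum at ωB97M-V/def2-TZVP//B3LYP-D3(BJ)/def2-SVP in the gas phase. The second standard state gives a barrier that comes to 10.9 kcal/mol in free energy (harmonic, 1 M) above the reactant at its lowest located minimum at ωB97M-V/def2-TZVP//B3LYP-D3(BJ)/def2-SVP in the gas phase. Treating the low modes differently gives a barrier that comes to 11.1 kcal/mol in free energy (low modes after Grimme, 1 atm) above the reactant at its lowest located minimum at ωB97M-V/def2-TZVP//B3LYP-D3(BJ)/def2-SVP in the gas phase. With that treatment, the second standard state gives a barrier that comes to 11.1 kcal/mol in free energy (low modes after Grimme, 1 M) above the reactant at its lowest located minimum at ωB97M-V/def2-TZVP//B3LYP-D3(BJ)/def2-SVP in the gas phase.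

So far the count has started at the reactant's lowest minimum. The path has a starting point of its own, and from there the calculation has a barrier that comes to 9.5 kcal/mol in electronic energy above the minimum at the reactant end of the path at ωB97M-V/def2-TZVP//B3LYP-D3(BJ)/def2-SVP in the gas phase.

And where does the step lead?

The step has a reaction energy of -39.2 kcal/mol in electronic energy between the reactant and the product, each at its lowest located minimum at ωB97M-V/def2-TZVP//B3LYP-D3(BJ)/def2-SVP in the gas phase. The blind forecast of -38.0 kcal/mol for the reaction energy in electronic energy between the reactant and the product, each at its lowest located minimum at ωB97M-V/def2-TZVP//B3LYP-D3(BJ)/def2-SVP in the gas phase turned out 1.2 kcal/mol too high, which counts as a hit.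

The path shows a reaction energy of -41.7 kcal/mol in electronic energy between the minima at the two ends of the path at ωB97M-V/def2-TZVP//B3LYP-D3(BJ)/def2-SVP in the gas phase.

Its ends also show a reaction energy of -42.5 kcal/mol in electronic energy between the minima at the two ends of the path at B3LYP-D3(BJ)/def2-SVP in the gas phase.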